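Let us put the structures on the board and read them slowly: `Cl[C:5][CH2:7]C1CCCC1>>Cl/[CH:5]=[CH:7]/C1CCCC1`. On the left, C5 carries the chlorine and has one further bond, to C7. C7 carries the cyclopentyl ring, one hydrogen that stays where it is, and H7. On the right, the former H7 sits on C5 beside the chlorine, and the ring is still on C7.

As drawn, from left to right, this step is a 1,2-shift of hydrogen in a singlet carbene.

So what has to change? H7-C7 breaks and H7-C5 forms, in the same step. C7-C5 rises to a double bond. The chlorine and the ring keep their carbons, and neither group takes part in the bond changes as drawn.

That leaves us with several open questions. How long are the two bonds to H7 at the saddle point? How much bonding does H7 keep to each carbon there? Where between the two ends does the saddle point lie? How high is the climb, and where does the step end?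

We begin with the bond that has to go: the calculation has H7-C7 measuring 1.12 Å at the reactant end of the path. The optimised saddle point has H7-C5 at 1.33 Å and H7-C7 at 1.30 Å at the transition state. For comparison, we can put beside these H7-C5 measuring 1.09 Å at the product end of the path.

Now to the bonding itself, and here by bond order is meant the Wiberg bond order in the IAO basis, by charge the IAO charge, at B3LYP-D3(BJ)/def2-SVP. H7 is shared between the two carbons, with a bond order of 0.45 for H7-C5 at the transition state and a bond order of 0.46 for H7-C7. H7-C5 has covered 45% of the way to its product bond order, and H7-C7 has covered 47% of the way to its product bond order. Between the two carbons, the computed structure has a bond order of 1.46 for C7-C5. On average the two forming and breaking bonds stand at 46% of their change in bond order, and the transition state is central. The path runs in one stage.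

How does the charge sit on the two carbons as H7 crosses between them? We write down C7 with a charge of -0.26 e at the reactant end of the path beside C7 with a charge of -0.10 e at the transition state. On the other carbon we write C5 with a charge of -0.15 e at the reactant end of the path beside C5 with a charge of -0.28 e at the transition state.

That brings us to the energy, and we fix our terms: unless something else is named, an energy here is an electronic energy at ωB97M-V/def2-TZVP on geometries from B3LYP-D3(BJ)/def2-SVP in the gas phase, and a barrier is counted from the minimum at the reactant end of the path. How high is the climb? The calculation finds a barrier of 8.6 kcal/mol in electronic energy above the minimum at the reactant end of the path at ωB97M-V/def2-TZVP//B3LYP-D3(BJ)/def2-SVP in the gas phase. And for the end of the step, we write on the board a reaction energy in electronic energy between the minima at the two ends of the path at ωB97M-V/def2-TZVP//B3LYP-D3(BJ)/def2-SVP in the gas phase that comes to -58.1 kcal/mol.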